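At the reactant end of the path, before any bond has started to change, there are two molecules with no bond between them: a substituted pyrone, `O=c1occcc1C(F)(F)F`, and a terminal alkyne, `C#Cc1ncco1`. The reaction as drawn, with its reacting atoms labelled, is `O=c1o[cH:5][cH:9][cH:4][c:1]1C(F)(F)F.c1coc([C:3]#[CH:7])n1>>O=C1O[C@@H:5]2[CH:9]=[CH:4][C@@:1]1(C(F)(F)F)[C:3](c1ncco1)=[CH:7]2`.

The step drawn here, read from left to right, is a Diels-Alder reaction of a 2-pyrone with an alkyne.

The pyrone is a six-membered ring of five carbons and one oxygen. Going round it from the ring oxygen, one meets C5, C9, C4, C1 and the carbonyl carbon, which closes the ring back to the oxygen. C5, C9 and C4 each bear one hydrogen. C5 is bonded directly to the ring oxygen. C1 bears the trifluoromethyl group and stands next to the carbonyl carbon. The two ends of the carbon stretch C1, C4, C9, C5 are therefore different in the drawing: one carries the trifluoromethyl group and the carbonyl carbon, the other a hydrogen and the ring oxygen. In the alkyne, C7 is the terminal carbon and bears one hydrogen. C3 bears an oxazole ring, joined through the ring carbon that lies between the ring oxygen and the ring nitrogen.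

Two bonds form. C1-C3 joins the carbon bearing the trifluoromethyl group to the carbon bearing the oxazole ring, and C5-C7 joins the carbon next to the ring oxygen to the terminal carbon of the alkyne. No bond breaks in the step as drawn. Within the pyrone ring, C1-C4 drops to a single bond, C9-C5 drops to a single bond, and C4-C9 rises to a double bond. C3-C7 is a triple bond in the alkyne and a double bond in the product. The product is bicyclic, with C1 and C5 as its bridgeheads and three two-atom bridges between them: the carbonyl carbon with the ring oxygen, C4 with C9, and C3 with C7. C1 now bears the trifluoromethyl group, the carbonyl carbon, C4 and C3. C5 bears a hydrogen, the ring oxygen, C9 and C7. On the new bridge, the oxazole ring stays on C3 and the hydrogen stays on C7.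

A bond's progress is the share made of its change in Wiberg bond order from end to end of the path; the energies, electronic, in the gas phase, at B3LYP-D3(BJ)/def2-SVP, count from the complex of the two partners. This step's barrier is 25.7 kcal/mol and its reaction energy -27.8 kcal/mol. The saddle point in numbers: C1-C3 2.81 Å (bond order 0.15) and C5-C7 1.91 Å (bond order 0.51). There the two forming bonds have come 33% of their way on the mean; in its class, 157 steps computed alike, the median is 33% and eight of ten lie between 31% and 35%: this step lies inside that span. Up to a reaction energy of -31.9 kcal/mol, their median, these steps make up the more downhill half, with saddle points at a median of 32%; the other half at 34%: in this class the bonds have come less far at the saddle points of the more downhill steps; this step is of the less downhill half. Beside two other classes computed alike, from the most downhill on, each with its median reaction energy and the median of how far the bonds have come at its saddle points: an intramolecular Diels-Alder reaction, 342 steps: -36.4 kcal/mol, 35%; this step's class, 157 steps: -31.9 kcal/mol, 33%; a loss of carbon monoxide from a furan-2,3-dione to an alpha-oxoketene, 307 steps: +19.0 kcal/mol, 68%. In this step's class the bonds have come within 2 points of the class's median in eight of ten or more of the steps: so much to allow for on a next step of the class; less far the more downhill that next step is.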